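`C[N:5](C)/[C:4](N)=[CH:1]\[C:8](=O)O`

I start with the ring. Four atoms carry all the change: C1, C4, N5 and C8, and at the saddle point they form a ring of four atoms. Let me place them in the reactant, `C[N:5](C)/[C:4](N)=[CH:1]\[C:8](=O)O`. C4 bears the dimethylamino nitrogen N5 and a free amino group. C4 is double-bonded to C1. C1 bears one hydrogen and the carboxyl carbon C8.

Now the products, `C[N:5](C)[C:8](=O)O` and `N[C:4]#[CH:1]`. In one of them N5 sits on C8, still with both methyl groups, and C8 keeps its two oxygens. The other holds C4 and C1 alone, with the amino group on C4 and the hydrogen on C1.

I go through the bonds one at a time. N5-C8 forms. C8-C1 breaks. N5-C4 breaks. The bond between C4 and C1 is drawn double in the reactant and triple in the product. One molecule becomes two. The carboxyl group changes its partner from carbon to nitrogen, and the dimethylamino group leaves C4 with it. The whole step reads `C[N:5](C)/[C:4](N)=[CH:1]\[C:8](=O)O>>C[N:5](C)[C:8](=O)O.N[C:4]#[CH:1]`.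

What do I want to know? How high is the saddle point above the reactant? What does the step cost from one end to the other? And how does each number differ from level to level, with the structures kept as they were optimised?

I need a convention for the energies, and I fix it now: what follows is electronic energy at B3LYP-D3(BJ)/def2-SVP in the gas phase wherever nothing else is named, with each barrier counted from the minimum at the reactant end of the path.

I take the geometry's own level as my reference. For the climb the calculation finds a barrier of 85.7 kcal/mol in electronic energy above the minimum at the reactant end of the path at B3LYP-D3(BJ)/def2-SVP in the gas phase. Across the step it comes to a reaction energy of 32.6 kcal/mol in electronic energy between the minima at the two ends of the path at B3LYP-D3(BJ)/def2-SVP in the gas phase.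

Next I take away the dispersion term and keep the rest. The single points yield a barrier of 85.9 kcal/mol in electronic energy above the minimum at the reactant end of the path at B3LYP/def2-SVP//B3LYP-D3(BJ)/def2-SVP in the gas phase. For the size of that change, at B3LYP-D3(BJ)/def2-SVP, in electronic energy, the D3(BJ) dispersion term moves the barrier, counted from the minimum at the reactant end of the path, by 0.3 kcal/mol, which counts as about the same. The two end points are separated by a reaction energy of 31.6 kcal/mol in electronic energy between the minima at the two ends of the path at B3LYP/def2-SVP//B3LYP-D3(BJ)/def2-SVP in the gas phase.

The remaining level changes both names. Its single points put the saddle point at a barrier of 85.5 kcal/mol in electronic energy above the minimum at the reactant end of the path at M06-2X/def2-TZVP//B3LYP-D3(BJ)/def2-SVP in the gas phase. Between the ends I get a reaction energy of 28.5 kcal/mol in electronic energy between the minima at the two ends of the path at M06-2X/def2-TZVP//B3LYP-D3(BJ)/def2-SVP in the gas phase. As for the shift in the climb, going from B3LYP-D3(BJ)/def2-SVP to M06-2X/def2-TZVP//B3LYP-D3(BJ)/def2-SVP, in electronic energy in the gas phase, moves the barrier, counted from the minimum at the reactant end of the path, by 0.2 kcal/mol, which counts as about the same.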